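Bonds to make and break in `O=[C:1]=[C:2](Cl)Cl.CC(=O)[C:8]#[C:5]C(F)(F)F>>CC(=O)[C:8]1=[C:5](C(F)(F)F)[C:2](Cl)(Cl)[C:1]1=O`: C2-C5 and C1-C8 are the two that form, and no bond breaks as drawn. As drawn, from left to right, this step is a [2+2] cycloaddition of a ketene with an alkyne to a cyclobutenone. The ketene `O=[C:1]=[C:2](Cl)Cl` has C1 at the middle of its cumulated unit, doubly bonded to the oxygen on one side and to C2 on the other, and C2 carries two chlorines. The alkyne `CC(=O)[C:8]#[C:5]C(F)(F)F` has its triple bond between C8 and C5. C8 bears an acetyl group, and C5 bears a trifluoromethyl group. The pairing as drawn joins the carbon that carries the oxygen, C1, to the acetyl-bearing C8, and the chlorine-bearing C2 to the trifluoromethyl-bearing C5. C2-C1 drops to a single bond. C8-C5 drops to a double bond. The product `CC(=O)[C:8]1=[C:5](C(F)(F)F)[C:2](Cl)(Cl)[C:1]1=O` has a new four-membered ring made of C1, C2, C5 and C8: C1 is now a ring ketone carbon, C2 is a saturated ring carbon with its two chlorines, and C5 and C8 are the ends of the ring double bond. The two barriers are taken from the separated molecules; one level serves throughout, B3LYP-D3(BJ)/def2-SVP, for geometries and harmonic frequencies too; free energies are for ideal gases at 1 atm each, 298.15 K; in this class two molecules meet at the saddle point. A Gibbs free energy of activation adds to the electronic barrier the changes in zero-point energy, thermal enthalpy and, times minus the temperature, entropy. This step's barrier goes from 15.0 kcal/mol in electronic energy to 27.8 kcal/mol in free energy: by +12.8 kcal/mol. By itself the entropy term is +13.1 kcal/mol: two molecules that moved freely are one unit at the saddle point, and that motion is now vibration. Four in five corrections among 102 counted steps of this class fall between +10.4 kcal/mol and +14.0 kcal/mol; the median is +12.4 kcal/mol; the step told here lies inside that range. The electronic barrier of a further step, raised by 12.4 kcal/mol, estimates the barrier in free energy; the margin, 2.0 kcal/mol, was enough for at least four in five counted steps. 15.0 kcal/mol plus 12.4 kcal/mol makes 27.4 kcal/mol; computed: 27.8 kcal/mol; the gap, 0.4 kcal/mol, lies inside the margin.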